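`O=c1o[cH:8][cH:7][cH:9][c:6]1F.c1ccc([C:1]#[CH:4])nc1`

C6 carries a fluorine atom and stands next to the carbonyl carbon of its ring. C8 carries a hydrogen and stands next to the ring oxygen. C7 and C9 lie between these two carbons. In the other molecule a triple bond joins C1 and C4. C1 carries a pyridine ring, attached through the carbon next to the ring nitrogen, and C4 carries a hydrogen.

The reaction as drawn is `O=c1o[cH:8][cH:7][cH:9][c:6]1F.c1ccc([C:1]#[CH:4])nc1>>O=C1O[C@@H:8]2[CH:7]=[CH:9][C@@:6]1(F)[C:1](c1ccccn1)=[CH:4]2`. As drawn, from left to right, this step is a Diels-Alder reaction of a 2-pyrone with an alkyne. Two bonds form, C6-C1 and C8-C4. In the drawn product a double bond joins C9 and C7, and another joins C1 and C4.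

The forecaster mistook C8 for the most nucleophilic point of the ring, though this carbon is the electrophilic end of the pyrone's diene. By the same mistake, the forecaster judged C6 to be the more electron-poor end, which in the π system is C8. It thought C4 the better electrophilic end of the alkyne, by conjugation with the pyridine ring. The forecaster concluded that C8-C4 would run ahead of C6-C1. It assumed that neither partner was polarized enough to carry separated charges, so the path should run in one stage. The forecaster reasoned that alkynes were poorer partners than alkenes, and it expected the ring's loss of delocalization to add to the barrier. It reasoned that this loss and the partly made bonds would place the transition state midway along the path.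

Now the path itself. For the energies that come, barriers are counted from the complex of the two partners; unless something else is named they are given in electronic energy, in the gas phase, at B3LYP-D3(BJ)/def2-SVP. Bond orders are Wiberg bond orders in the IAO basis. The bonds to watch are C6-C1 and C8-C4. At 2% of the stretch of the path in which the bonds change the electronic energy at B3LYP-D3(BJ)/def2-SVP in the gas phase is 11.8 kcal/mol above the complex of the two partners, with C6-C1 at 2.78 Å (bond order 0.04), C8-C4 at 2.47 Å (0.08).

Where does the transition state lie? The transition state lies at 31% of the stretch of the path in which the bonds change. The atoms to look at again are C8 and C4, with C6 and C1 beside them. At 31% of the stretch of the path in which the bonds change the electronic energy at B3LYP-D3(BJ)/def2-SVP in the gas phase is 22.2 kcal/mol above the complex of the two partners, with C6-C1 at 2.57 Å (bond order 0.18), C8-C4 at 1.98 Å (0.47). As to the place of the saddle point, the blind forecast that the transition state would be central does not hold: the two forming bonds have made 33% of their change in bond order at the transition state, on average: by that measure (under 40% early, over 60% late) it is early; where it lies on the way, in per cent of the stretch, is another measure.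

Do the two forming bonds change together or one after the other? The blind forecast that C8-C4 would change before C6-C1 along the path holds: along the path C6-C1 lags behind C8-C4. C8-C4 is half changed at 33% of the stretch of the path in which the bonds change, and C6-C1 is half changed at 62% of that stretch.

How high is the climb? The calculation gives a barrier of 26.0 kcal/mol in electronic energy above the complex of the two partners at ωB97M-V/def2-TZVP//B3LYP-D3(BJ)/def2-SVP in the gas phase. The path's own profile has a barrier of 22.2 kcal/mol in electronic energy above the complex of the two partners at B3LYP-D3(BJ)/def2-SVP in the gas phase. The blind forecast of 27.0 kcal/mol for the barrier in electronic energy above the complex of the two partners at B3LYP-D3(BJ)/def2-SVP in the gas phase came out 4.8 kcal/mol too high.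

At 31% of the stretch of the path in which the bonds change the path is not yet at its end: the energy there lies 53.9 kcal/mol above the minimum at the product end of the path. For the whole step the computed result is a reaction energy of -31.7 kcal/mol in electronic energy between the minima at the two ends of the path at B3LYP-D3(BJ)/def2-SVP in the gas phase.

In how many stages does the path run? The blind forecast that the path would run in one stage holds: the path runs in one stage.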